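`C/[CH:5]=[C:9](/C)[C:8](O)=[CH2:3]`

Student: What does an amino group on C5 do to the closure of this dienol to a cyclobutene?

Tutor: Begin with the single change. The hydrogen member is `C/[CH:5]=[C:9](/C)[C:8](O)=[CH2:3]`, and C5 carries a methyl group and a hydrogen. In the amino member, `C/[C:9]([C:8](O)=[CH2:3])=[C:5](/C)N`, that hydrogen is replaced by an amino group, and every other atom stays as it was. C5 is one of the two atoms that become joined, so the new group sits directly on a reacting atom.

Now read the step off the drawing, `C/[CH:5]=[C:9](/C)[C:8](O)=[CH2:3]>>C[CH:5]1[CH2:3][C:8](O)=[C:9]1C`. C5-C3 forms, and that closes a ring of four atoms: C5, C3, C8 and C9. C8-C3 drops to a single bond. C8-C9 rises to a double bond. C9-C5 drops to a single bond. The amino member goes through the same list of changes.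

Three questions are open. How high is the climb in each member? How far has the new bond come at the top? What charge sits on the two ends that meet?

A convention comes before any energy: unless something else is named, an energy here is an electronic energy at ωB97M-V/def2-TZVP on geometries from B3LYP-D3(BJ)/def2-SVP in the gas phase, and a barrier is counted from the minimum at the reactant end of the path. For the climb, the calculation gives that going from the hydrogen member to the amino member lowers the barrier in electronic energy above the minimum at the reactant end of the path at ωB97M-V/def2-TZVP//B3LYP-D3(BJ)/def2-SVP in the gas phase by 10.1 kcal/mol, from 46.1 kcal/mol to 36.0 kcal/mol.

Next comes where the step ends. By the calculation, the reaction energy in electronic energy between the minima at the two ends of the path at ωB97M-V/def2-TZVP//B3LYP-D3(BJ)/def2-SVP in the gas phase for the amino member, 7.7 kcal/mol, is higher than that for the hydrogen member, 4.3 kcal/mol.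

Now to the transition states, and another convention: charges are IAO charges and bond orders are Wiberg bond orders in the IAO basis, at B3LYP-D3(BJ)/def2-SVP. As for their place on the path, the calculation finds that the transition state is central in both members. The amino group stands on C5. The bond to ask about is C5-C3, the new bond. The calculation finds that the share of its change in bond order that C5-C3 has made at the transition state of the amino member, 47%, is smaller than that at the transition state of the hydrogen member, 55%.

Then the charges. C5 bears the varied group, and according to the calculation the charge on C5 at the transition state of the amino member, 0.19 e, is more positive than that at the transition state of the hydrogen member, -0.06 e. C3 is the methylene end that meets it, and here the calculation gives that the charge on C3 at the transition state of the amino member, -0.45 e, is more negative than that at the transition state of the hydrogen member, -0.36 e.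

Which of these charges goes with the barrier in this pair?

In this pair the lower barrier in electronic energy above the minimum at the reactant end of the path at ωB97M-V/def2-TZVP//B3LYP-D3(BJ)/def2-SVP in the gas phase goes with the more negative charge on C3 at the transition state.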